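`CC[C:6](C(=O)OC)=[N+:5]=[N-:4].C[C:7]#[C:9]Br`

Which end of `CC#CBr` goes to C6 of `CCC(=[N+]=[N-])C(=O)OC`, the carbon with the bromine or the carbon with the methyl group?

Start with the partners. In `CC[C:6](C(=O)OC)=[N+:5]=[N-:4]` the reacting chain is C6, N5, N4. C6 carries an ethyl group and a methyl ester group, N5 has the positive formal charge, N4 has the negative one and sits at the end of the chain. In `C[C:7]#[C:9]Br` the triple bond C7-C9 has two different ends: C7 carries a methyl group and C9 carries the bromine. The chain has two ends as well, C6 and N4, and each of them has to pick up one carbon of the triple bond. That leaves two ways of joining the molecules and no others.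

The bromo-bearing carbon at carbon path is `CC[C:6](C(=O)OC)=[N+:5]=[N-:4].C[C:7]#[C:9]Br>>CC[C@@:6]1(C(=O)OC)[N:5]=[N:4][C:7](C)=[C:9]1Br`. Here C6-C9 forms and N4-C7 forms. The product ring has five atoms, C6, N5, N4, C7 and C9, with the bromine on the ring carbon joined to C6 and the methyl group on the ring carbon joined to N4.

The bromo-bearing carbon at nitrogen path is `CC[C:6](C(=O)OC)=[N+:5]=[N-:4].C[C:7]#[C:9]Br>>CC[C@:6]1(C(=O)OC)[N:5]=[N:4][C:9](Br)=[C:7]1C`. Here C6-C7 forms and N4-C9 forms. The ring holds the same five atoms, but the bromine now sits on the ring carbon joined to N4, and the methyl group on the ring carbon joined to C6.

Both paths share the remaining changes. C6-N5 drops to a single bond and C7-C9 drops to a double bond. The bromine stays on its carbon in both products, and C6 ends up carrying four different groups in both. The fork is purely a question of orientation: two bonds form on each path, between different pairs of atoms.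

Open points for these notes. What does each transition state look like? How high is each barrier? Do the two barriers lie far enough apart to name one path? And how do the two products compare?

In both transition states the reacting atoms form a ring of five atoms, and the ester carbonyl group is s-trans to the reacting C6-N5 double bond. For the progress figures, a convention: bond orders are Wiberg bond orders in the IAO basis, at B3LYP-D3(BJ)/def2-SVP.

Take the bromo-bearing carbon at carbon path. Its saddle point has C6-C9 at 2.29 Å and N4-C7 at 2.28 Å at the transition state of the bromo-bearing carbon at carbon path. C6-C9 has covered 28% of the way to its product bond order, and N4-C7 has covered 24% of the way to its product bond order.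

Now the bromo-bearing carbon at nitrogen path, with the two alkyne carbons swapped at the ends of the chain. Its saddle point has C6-C7 at 2.34 Å and N4-C9 at 2.23 Å at the transition state of the bromo-bearing carbon at nitrogen path. C6-C7 has covered 26% of the way to its product bond order, and N4-C9 has covered 25% of the way to its product bond order.

Where on the way to the product do these saddle points stand? The transition state is early in both paths.

Next, the energies. The level is ωB97M-V/def2-TZVP//B3LYP-D3(BJ)/def2-SVP in the gas phase and the energies are given in electronic energy, unless something else is named; a barrier is counted from the separated molecules.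

How high are the two barriers? The barrier in electronic energy above the separated molecules at ωB97M-V/def2-TZVP//B3LYP-D3(BJ)/def2-SVP in the gas phase on the bromo-bearing carbon at carbon path, 17.5 kcal/mol, and that on the bromo-bearing carbon at nitrogen path, 18.3 kcal/mol, are about the same.

Put as a gap, the barrier in electronic energy above the separated molecules at ωB97M-V/def2-TZVP//B3LYP-D3(BJ)/def2-SVP in the gas phase of the bromo-bearing carbon at nitrogen path and that of the bromo-bearing carbon at carbon path lie 0.8 kcal/mol apart, which counts as about the same.

Can one path be named from this? The bromo-bearing carbon at carbon path and the bromo-bearing carbon at nitrogen path lie too close to name a winner.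

For the two ring products, the reaction energy in electronic energy between the separate, relaxed molecules of the two sides at ωB97M-V/def2-TZVP//B3LYP-D3(BJ)/def2-SVP in the gas phase on the bromo-bearing carbon at carbon path, -54.9 kcal/mol, is lower than that on the bromo-bearing carbon at nitrogen path, -53.6 kcal/mol.

Last line for my own reference, the barriers again at the level of the geometries: the barrier in electronic energy above the separated molecules at B3LYP-D3(BJ)/def2-SVP in the gas phase on the bromo-bearing carbon at carbon path, 13.5 kcal/mol, and that on the bromo-bearing carbon at nitrogen path, 14.4 kcal/mol, are about the same.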